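The forecaster could see two drawn reactants, the drawn product, the bonds that change and the method to be used; it could see no energy, no length and no bond order. The step itself is `O=[C:7]=[NH:4].C=[CH:3][C:6]#[C:1]N>>C=[C:3]=[C:6]=[C:1](N)[C:7](=O)[NH2:4]`. As to names, partner A is `[NH:4]=[C:7]=O`, which bears N4 and C7, and partner B is `C=[CH:3][C:6]#[C:1]N`, which bears C1, C3, C6 and H3. Read off the drawings, C7-C1 forms, N4-H3 forms and C3-H3 breaks, and the six atoms H3, C3, C6, C1, C7 and N4 make up the ring of the transition state. H3 stands on a carbon of the alkene. The amino group stands on C1. The product carries three cumulated double bonds next to an amide group.

From these features the forecaster reasoned toward a demanding hydrogen transfer. It reasoned that a hydrogen on an alkene carbon would be held more firmly than an allylic one. The cumulated product was expected to give only a weak driving force. The forecaster argued that the amino group would push electron density toward C6, so that bonding of C7 to C1 would go against the polarity of the enyne. The forecaster thought that the amide formed would help, but it judged that this help would be outweighed by the cost of the hydrogen transfer. On the geometry, the forecaster expected the new carbon-carbon bond to be the further developed change, and it expected the hydrogen to have moved a good way from C3 all the same. The forecaster assumed that weak driving force and much bond reorganisation would place the transition state as central.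

The calculation locates one saddle point, and the path has a single stage. Its geometry shows lengths of 1.92 Å for C7-C1 and 1.58 Å for N4-H3 and 1.23 Å for C3-H3 at the transition state. For reference, the calculation gives C3-H3 at 1.10 Å at the reactant end of the path and C7-C1 at 1.52 Å at the product end of the path. On the electronic side, charges are IAO charges and bond orders are Wiberg bond orders in the IAO basis, at B3LYP-D3(BJ)/def2-SVP. In these terms C7-C1 has made 49% of its change in bond order at the transition state, while C3-H3 has made 39% of its change in bond order. For the bond to nitrogen, N4-H3 has made 29% of its change in bond order. Over the set, on average the three forming and breaking bonds stand at 39% of their change in bond order. The motion across the saddle point belongs to a single imaginary frequency of 806i cm-1, and along the path C3-H3 and N4-H3 change together.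

The question of height comes next, and a convention is needed: unless something else is named, an energy here is an electronic energy at ωB97M-V/def2-TZVP on geometries from B3LYP-D3(BJ)/def2-SVP in the gas phase, and a barrier is counted from the separated molecules. The calculation gives a barrier of 39.3 kcal/mol in electronic energy above the separated molecules at ωB97M-V/def2-TZVP//B3LYP-D3(BJ)/def2-SVP in the gas phase. The choice of functional matters for this number: on this one geometry the barrier in electronic energy above the separated molecules in the gas phase comes to 29.4 kcal/mol at B3LYP-D3(BJ)/def2-SVP, 39.8 kcal/mol at M06-2X/def2-TZVP and 39.3 kcal/mol at ωB97M-V/def2-TZVP. A split of the climb into its parts is available as well: the 31.1 kcal/mol of electronic energy to distort partner A, the 31.0 kcal/mol of electronic energy to distort partner B and the electronic interaction energy of -32.7 kcal/mol between them add up to the barrier of 29.4 kcal/mol in electronic energy above the separated molecules at B3LYP-D3(BJ)/def2-SVP in the gas phase.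

The guesses can now be taken one at a time. On the height, the blind forecast of 38.0 kcal/mol for the barrier in electronic energy above the separated molecules at ωB97M-V/def2-TZVP//B3LYP-D3(BJ)/def2-SVP in the gas phase came out 1.3 kcal/mol too low, which counts as a hit. On the new carbon-carbon bond, the blind forecast of 2.05 Å for C7-C1 at the transition state came out 0.13 Å too long, which counts as a hit. On the bond that gives up its hydrogen, the forecast of 1.38 Å for C3-H3 came out 0.15 Å too long, which counts as a hit. On the place of the saddle point along the path, the blind forecast that the transition state would be central does not hold: this is an early transition state.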